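In the reaction `COC(=O)C[C:4]#[N+:7][S-:1].NC(=O)[CH:8]=[CH2:3]>>COC(=O)C[C:4]1=[N:7][S:1][C@H:8](C(N)=O)[CH2:3]1`, C4 carries a methylene group joined to a methyl ester, C8 carries a primary amide group, and C3 is an unsubstituted methylene end. One reactant is a nitrile sulfide: an open chain of three atoms, C4, N7 and S1, with a triple bond between C4 and N7, a formal positive charge on N7 and a formal negative charge on S1. The other reactant is acrylamide, in which the carbon-carbon double bond C3-C8 is joined through C8 to the amide carbonyl carbon. The ends of the three-atom chain are C4 and S1, and the ends of the double bond are C3 and C8, so four atoms are available for two new single bonds. The product as drawn shows how they pair. C4-C3 forms, joining the carbon of the triple bond to the methylene end. S1-C8 forms, joining sulfur to the carbon that bears the amide group. C4-N7 drops to a double bond and C3-C8 drops to a single bond. The product ring has five members, in the order C4, N7, S1, C8, C3. S1 now has two single bonds, to N7 and C8, and N7 has a double bond to C4 and a single bond to S1, so the formal charges of the chain are gone. C8, with its hydrogen, the amide group, S1 and C3 around it, is a stereocentre as drawn. The ester and amide groups keep all their own bonds and stay on the side chain of C4 and on C8.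

No structure was relaxed in a solvent: each number there rests on single points at the gas-phase geometries and is set against the gas phase; energies are electronic, at B3LYP-D3(BJ)/def2-SVP, the barrier counted from the complex of the two partners; 0.5 kcal/mol or less counts as about the same. The calculation gives a barrier of 15.2 kcal/mol in the gas phase. For acetonitrile, the conductor-like model lowers the barrier by 1.6 kcal/mol; SMD lowers it by 1.3 kcal/mol. For toluene, the conductor-like model lowers the barrier by 0.8 kcal/mol; SMD lowers it by 0.1 kcal/mol: the second counts as about the same as in the gas phase. In the conductor-like model the barrier comes out 0.8 kcal/mol lower in acetonitrile than in toluene. The charges are IAO charges. The labelled atoms are, as drawn, C4, N7 and S1 of the nitrile sulfide and C3 and C8 of acrylamide; at them C4-C3 and S1-C8 form, C4-N7 drops to a double bond and C3-C8 drops to a single bond. Signs aside, the labelled atoms bear about as much charge at the transition state as at the reactant end of the path. Of every 100 steps computed alike whose labelled atoms bear about as much charge, signs aside, at the transition state, acetonitrile in the conductor-like model lowers the barrier in 54, leaves it about the same in 33 and raises it in 13: this step is one of the 54 with the lower barrier; in SMD acetonitrile lowers this step's barrier.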